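The bonds to account for in `Fc1cc(F)c[c:7]([S@@+:4]([CH2-:3])[CH2:8][CH3:1])c1>>Fc1cc(F)c[c:7]([S:4][CH3:3])c1.[CH2:8]=[CH2:1]`: H1-C3 forms, H1-C1 breaks and C8-S4 breaks. Reading the left side: S4 has a positive formal charge and three carbons on it, namely C3, C8 and C7. C3 is the methylene carbon with the negative formal charge, C8 and C1 make up the ethyl group with H1 on its terminal carbon C1, and C7 belongs to the benzene ring with the two fluorines. On the right side the former H1 stands on C3, which is now a methyl group on sulfur. The sulfide `[CH3:3][S:4][c:7]1cc(F)cc(F)c1` keeps S4, C3 and the ring, and C8 and C1 leave as `[CH2:8]=[CH2:1]`. C1-C8 rises to a double bond in the same step.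

The step drawn here, read from left to right, is an alpha',beta elimination of a free sulfonium ylide over five centres, the ylide carbon taking the beta hydrogen, giving an alkene and a sulfide.

Nothing in the drawing gives a height, so three things stay open. How high is the saddle point above the reactant? How far does that number differ from level to level? And how far does the reaction energy differ?

The saddle point and the minima on both sides were optimised at B3LYP-D3(BJ)/def2-SVP in the gas phase. Every other level here is a single point on those same structures. For the energies, unless something else is named, an energy here is an electronic energy at B3LYP-D3(BJ)/def2-SVP in the gas phase and a barrier is counted from the reactant at its lowest located minimum.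

Five other levels to go through, in order of their names: one functional after another, one basis set after another. Shifts come ahead of the barriers themselves. From B3LYP-D3(BJ)/def2-SVP to B3LYP/6-31G(d)//B3LYP-D3(BJ)/def2-SVP the barrier, counted from the reactant at its lowest located minimum, rises by 1.1 kcal/mol; both barriers are in electronic energy in the gas phase. Second on my list, from B3LYP-D3(BJ)/def2-SVP to B3LYP-D3(BJ)/def2-TZVP//B3LYP-D3(BJ)/def2-SVP the barrier, counted from the reactant at its lowest located minimum, rises by 3.5 kcal/mol; both barriers are in electronic energy in the gas phase. Third, from B3LYP-D3(BJ)/def2-SVP to PBE0-D3(BJ)/def2-SVP//B3LYP-D3(BJ)/def2-SVP the barrier, counted from the reactant at its lowest located minimum, rises by 1.5 kcal/mol; both barriers are in electronic energy in the gas phase. Fourth, from B3LYP-D3(BJ)/def2-SVP to ωB97X-D/def2-SVP//B3LYP-D3(BJ)/def2-SVP the barrier, counted from the reactant at its lowest located minimum, rises by 4.2 kcal/mol; both barriers are in electronic energy in the gas phase. And fifth, from B3LYP-D3(BJ)/def2-SVP to ωB97X-D/def2-TZVP//B3LYP-D3(BJ)/def2-SVP the barrier, counted from the reactant at its lowest located minimum, rises by 7.8 kcal/mol; both barriers are in electronic energy in the gas phase.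

Now the barriers themselves, in that same order, with the geometry's own level at the head. Level after level on the same structures (the saddle point and the minima on both sides, from B3LYP-D3(BJ)/def2-SVP), the barrier in electronic energy above the reactant at its lowest located minimum in the gas phase reads 12.6 kcal/mol at B3LYP-D3(BJ)/def2-SVP, 13.7 kcal/mol at B3LYP/6-31G(d), 16.1 kcal/mol at B3LYP-D3(BJ)/def2-TZVP, 14.1 kcal/mol at PBE0-D3(BJ)/def2-SVP, 16.8 kcal/mol at ωB97X-D/def2-SVP and 20.4 kcal/mol at ωB97X-D/def2-TZVP.

Now the reaction energies, same six levels, same order. At the head stands a reaction energy of -30.0 kcal/mol at B3LYP-D3(BJ)/def2-SVP in the gas phase, in electronic energy, between the separate, relaxed molecules of the two sides. Next comes a reaction energy of -37.2 kcal/mol at B3LYP/6-31G(d)//B3LYP-D3(BJ)/def2-SVP in the gas phase, in electronic energy, between the separate, relaxed molecules of the two sides. The third entry is a reaction energy of -27.6 kcal/mol at B3LYP-D3(BJ)/def2-TZVP//B3LYP-D3(BJ)/def2-SVP in the gas phase, in electronic energy, between the separate, relaxed molecules of the two sides. Then the step shows a reaction energy of -25.4 kcal/mol at PBE0-D3(BJ)/def2-SVP//B3LYP-D3(BJ)/def2-SVP in the gas phase, in electronic energy, between the separate, relaxed molecules of the two sides. The fifth entry is a reaction energy of -30.3 kcal/mol at ωB97X-D/def2-SVP//B3LYP-D3(BJ)/def2-SVP in the gas phase, in electronic energy, between the separate, relaxed molecules of the two sides. My notes close with a reaction energy of -27.0 kcal/mol at ωB97X-D/def2-TZVP//B3LYP-D3(BJ)/def2-SVP in the gas phase, in electronic energy, between the separate, relaxed molecules of the two sides.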